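The structures before the forecaster were these: `c1(nc[nH]c1C)Cn1[n:6]cc2c(c1=O)cccc2.C=C[CH2:4][Br:1]>>C=C[CH2:4][n+:6]1cc2c(cccc2)c(n1Cc1c([nH]cn1)C)=O.[Br-:1]`. The forecaster reasoned that two neutral partners would give a cation and a bromide anion. It concluded that only the mutual attraction of those two ions should pay for their separation.

What happens here is an SN2 attack on an alkyl halide by a pyridine-type ring nitrogen. N6 is a ring nitrogen of the substrate, and C4 is the carbon of the allyl bromide that bears Br1. N6-C4 forms and C4-Br1 breaks.

What barrier should such a step have? The forecaster reasoned that the cost of separating the charges should weigh heavily, even with bromide as a good leaving group. It expected the vinyl group next to C4 to lower the barrier somewhat. It thought the neighbouring nitrogen and the carbonyl group would draw electron density away from N6, and it expected that to push the barrier back up. The forecaster expected the imidazole ring to give the departing bromide no direct help, because it judged that ring to be remote.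

What should the two changing bonds look like at the transition state? The forecaster expected a late and strongly polarised transition state. It expected C4-Br1 to be stretched against the reactant, and it expected N6-C4 to be long against the product.

Now the calculation. The origin of the energies and coordinates is the neural network potential OrbMol v2. The scale is gas-phase electronic energy, from the complex of the two partners, unless noted.

What is the barrier? The calculation finds a barrier of 41.8 kcal/mol. The blind forecast of 25.0 kcal/mol for the barrier lies 16.8 kcal/mol under the calculated value. The barrier belongs to one initial conformer.

What bonding does the saddle point hold? The charges and the Wiberg bond orders stem from GFN2-xTB. The saddle point shows an N6-C4 bond order of 0.43 at the transition state beside a C4-Br1 bond order of 0.38.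

How long is the new bond? The computed geometries have N6-C4 measuring 1.49 Å at the path's product end and N6-C4 measuring 1.88 Å in the transition structure. The forecast of 2.02 Å for N6-C4 is 0.14 Å longer than the calculated value.

And the bond to bromine? The optimised structures have C4-Br1 at 1.97 Å at the start of the path and C4-Br1 measuring 2.63 Å at the saddle point. The forecast of 2.50 Å for C4-Br1 is 0.13 Å shorter than the calculated value. The potential was built to copy ωB97M-V with def2-TZVPD.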